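The 4-cyanophenyl member is `N#Cc1ccc([N:9]=[N+:3]=[N-:4])cc1.N#C[C:8]#[C:1]C#N>>N#Cc1ccc(-[n:9]2[n:3][n:4][c:1](C#N)[c:8]2C#N)cc1`, and the trimethylsilyl member is `C[Si](C)(C)[N:9]=[N+:3]=[N-:4].N#C[C:8]#[C:1]C#N>>C[Si](C)(C)[n:9]1[n:3][n:4][c:1](C#N)[c:8]1C#N`.

The two reactions shown share their class: either one, taken from left to right as drawn, is a 1,3-dipolar cycloaddition of an azide to an alkyne.

Both members share their alkyne, with its triple bond between C8 and C1 and a cyano group on each of these two carbons. The left-hand side of each member holds two separate molecules, that alkyne and an azide with the chain N9, N3, N4. The right-hand side holds one molecule, with a five-membered ring of three nitrogens and two carbons, running N9, N3, N4, C1, C8. Two bonds are new on the right-hand side: N9-C8 and N4-C1. The triple bond between C8 and C1 is gone, and the two carbons stand as neighbours in the ring. The azide chain is gone as well, with its cumulated double bonds, its positive charge on N3 and its negative charge on N4: on the right-hand side the three nitrogens are ring atoms and carry no formal charge. No pair of labelled atoms bonded on the left-hand side is separated on the right-hand side.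

One group is changed from one member to the other, the group on N9. In the 4-cyanophenyl member it is a benzene ring joined to N9 through a ring carbon, with a cyano group on the ring carbon opposite. In the trimethylsilyl member it is a silicon atom bearing three methyl groups, joined directly to N9. On both sides of each reaction the group stands on N9, an atom whose bonds change; on the right-hand side N9 is the ring nitrogen between N3 and C8.

The four reaction energies are electronic energies, computed for the gas phase; the same structures, those optimised at B3LYP-D3(BJ)/def2-SVP, are used at both levels; a reaction energy is, for both members, the difference between the separate, relaxed molecules of the two sides, left-hand side subtracted from right-hand side; reaction energies are ranked with their signs, the more negative being the lower, and not ranked at 1.0 kcal/mol or less apart.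

At M06-2X/def2-TZVP the reaction energy of the 4-cyanophenyl member is -63.5 kcal/mol and that of the trimethylsilyl member -65.7 kcal/mol: a difference of 2.2 kcal/mol, and the trimethylsilyl member lies lower.

At ωB97M-V/def2-TZVP, -68.4 kcal/mol is computed as the reaction energy of the 4-cyanophenyl member, -70.5 kcal/mol as that of the trimethylsilyl member: a difference of 2.1 kcal/mol, and the trimethylsilyl member lies lower.

The difference, the trimethylsilyl member's reaction energy less the 4-cyanophenyl member's, is what a formal exchange would cost or give: the trimethylsilyl member's reaction forwards together with the 4-cyanophenyl member's backwards.

Between M06-2X/def2-TZVP and ωB97M-V/def2-TZVP the shifts in reaction energy are -4.9 kcal/mol for the 4-cyanophenyl member, -4.8 kcal/mol for the trimethylsilyl member: the difference goes from -2.2 kcal/mol to -2.1 kcal/mol, a change of 0.1 kcal/mol.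

For 697 counted pairs from 504 reactions of the class, the median sizes are 3.5 kcal/mol for the shift of a reaction energy and 0.2 kcal/mol for the change of a difference; in eight pairs out of ten the change stays at 0.4 kcal/mol or less; 469 pairs can be ranked at M06-2X/def2-TZVP, and at ωB97M-V/def2-TZVP the ranking is unchanged in 432, reversed in none and lost, as too close, in 37; this pair was itself counted for the class.

For one more pair from the class, no correction is applied: the difference at M06-2X/def2-TZVP is taken over at ωB97M-V/def2-TZVP, and eight times out of ten that misses by 0.4 kcal/mol or less; of the 469 ranked pairs the ranking survives in 432; a difference changes by 0.2 kcal/mol in the median, a reaction energy on its own shifts by 3.5 kcal/mol: at least twice as much; whether either level is right in itself, these counts do not say.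

For this pair the rule is off by 0.1 kcal/mol, a miss within the 0.4 kcal/mol that covers eight pairs in ten; and the trimethylsilyl member keeps the lower reaction energy from M06-2X/def2-TZVP to ωB97M-V/def2-TZVP.

How often such an estimate holds was counted on some computed cases of the class; for further cases it may hold less often.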